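At the reactant end of the path stands `[H]/N=C1/C[C@@H:5]2[CH-:3][N@H+:8]12`. Two rings share the bond N8-C5. The small one is made of three atoms, N8, C3 and C5. The other has four members and carries the exocyclic imine group. As drawn, N8 bears a positive formal charge and a hydrogen, and C3 bears a negative formal charge and a hydrogen.

What does the product demand? The product is `[H]/N=C1/C[CH:5]=[CH:3][NH:8]1`, a single ring of five atoms. The shared bond N8-C5 breaks, and with it both small rings are gone. C3-C5 rises to a double bond. N8 stays joined to C3, and both formal charges have gone from the drawing. The whole change reads `[H]/N=C1/C[C@@H:5]2[CH-:3][N@H+:8]12>>[H]/N=C1/C[CH:5]=[CH:3][NH:8]1`.

Which atoms take part at the saddle point? Only those of the small ring: the reacting atoms form a ring of three atoms, N8, C3 and C5.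

Three things are open. How long is N8-C5 at the top of the climb, and how much of its bond order is left there? Where in the course of the bond changes does the top lie? How high is it?

Two conventions come ahead of any number. For the bonds, charges are IAO charges and bond orders are Wiberg bond orders in the IAO basis. For the energies, what follows is electronic energy at B3LYP-D3(BJ)/def2-SVP in the gas phase wherever nothing else is named, with each barrier counted from the minimum at the reactant end of the path.

Does the path pass through anything between its two ends? According to the calculation, the path has a single stage. There is then one saddle point to find.

Where does it lie? The thing to watch is the shared bond, which holds the two rings to each other. On the computed path, the transition state comes at 53% of the stretch of the path in which the bonds change. By a second yardstick, judged by how far the bond changes have come, the transition state is central.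

What does the molecule look like at that place? The eye goes to the distance from N8 to C5 and to the bond order between them. In the optimised saddle point geometry, 53% into the stretch of the path in which the bonds change, the electronic energy at B3LYP-D3(BJ)/def2-SVP in the gas phase stands at 8.2 kcal/mol above the minimum at the reactant end of the path; N8-C5 is 1.77 Å long (bond order 0.55).

How high is the top, then? The path's own answer is a barrier of 8.2 kcal/mol in electronic energy above the minimum at the reactant end of the path at B3LYP-D3(BJ)/def2-SVP in the gas phase. A single-point energy on the same geometries yields a barrier of 10.2 kcal/mol in electronic energy above the minimum at the reactant end of the path at ωB97M-V/def2-TZVP//B3LYP-D3(BJ)/def2-SVP in the gas phase.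

How far along does the breaking bond reach the midpoint of its own change? Following its bond order along the path, N8-C5 reaches half of its change at 60% of the stretch of the path in which the bonds change.

What remains of the bicycle near the product end of the stretch? Again the distance from N8 to C5 is the thing to look at, along with the energy relative to the starting minimum. There, 96% into the stretch of the path in which the bonds change, the electronic energy at B3LYP-D3(BJ)/def2-SVP in the gas phase stands at 3.9 kcal/mol below the minimum at the reactant end of the path; N8-C5 is 1.93 Å long (bond order 0.16).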